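`CC(C)/[CH:8]=[S+:4]/[O-:3].C/[CH:1]=[CH:6]/OC(F)(F)F`

An isopropyl group and one hydrogen sit on C8 of the sulfine `CC(C)/[CH:8]=[S+:4]/[O-:3]`. C8 is doubly bonded to S4, which carries a formal positive charge and a single bond to O3, the atom with the formal negative charge. The partner `C/[CH:1]=[CH:6]/OC(F)(F)F` is an alkene whose two carbons, C1 and C6, each bear one hydrogen: C1 also carries a methyl group, and C6 carries the oxygen of a trifluoromethoxy group. As drawn, the methyl group and the trifluoromethoxy group stand trans across the C6-C1 double bond. The product is `CC(C)[C@@H:8]1[S:4][O:3][C@@H:1](C)[C@@H:6]1OC(F)(F)F`. The step drawn here, read from left to right, is a 1,3-dipolar cycloaddition of a sulfine (a thiocarbonyl oxide) to an alkene.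

The two ends of the sulfine, C8 and O3, meet the two alkene carbons. C8 attaches to C6, the carbon with the trifluoromethoxy group, and O3 attaches to C1, the carbon with the methyl group. Two bonds are new: C8-C6 forms and O3-C1 forms. C8-S4 drops to a single bond, and C6-C1 drops to a single bond. S4-O3 is drawn as a single bond on both sides of the arrow. The formal charges on S4 and O3 are absent from the drawn product. New in it is a five-membered ring of one sulfur, one oxygen and three carbons, in which S4 is bonded to C8 and O3 only. C8 bears the isopropyl group, C1 the methyl group and C6 the trifluoromethoxy group, each beside one hydrogen, and all three carbons are drawn as stereocentres.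

The geometries come from B3LYP-D3(BJ)/def2-SVP; the barriers, electronic energies in the gas phase, count from the separated molecules. At B3LYP/def2-SVP this step's barrier is 18.1 kcal/mol, at B3LYP-D3(BJ)/def2-SVP 7.8 kcal/mol: a move by -10.3 kcal/mol. Among the 423 steps of its class computed alike the median move is -10.3 kcal/mol; between -12.4 kcal/mol and -8.1 kcal/mol lie eight of ten: this step lies inside that span. For a next step of this class computed alike: add the class's median to the barrier at B3LYP/def2-SVP and allow for 2.2 kcal/mol: so near the sum came to the barrier at B3LYP-D3(BJ)/def2-SVP in eight of ten or more of these steps. For this step the sum is 7.8 kcal/mol and the barrier at B3LYP-D3(BJ)/def2-SVP 7.8 kcal/mol: 0.0 kcal/mol apart, within the allowance. Oxidised sulfur needs a larger basis than def2-SVP. This step's barrier is better taken from ωB97M-V/def2-TZVP, which on the same geometries gives 19.4 kcal/mol.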